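A forecaster looking at this step had the structures, the bonds that change, the level, the medium and the question in view; the numbers of the calculation stayed hidden from it. The step as drawn is `CO[c:4]1[cH:3][cH:5]c(=O)o[cH:1]1.CO[C:8]#[CH:6]>>CO[C:4]1=[CH:3][C@H:5]2C(=O)O[C@@H:1]1[C:8](OC)=[CH:6]2`. The step drawn here, read from left to right, is a Diels-Alder reaction of a 2-pyrone with an alkyne. Partner A is `CO[c:4]1[cH:3][cH:5]c(=O)o[cH:1]1`, which bears C1, C3, C4 and C5, and partner B is `[CH:6]#[C:8]OC`, which bears C6 and C8. Partner A is a six-membered ring of five carbons and one oxygen. Its ring oxygen is joined to the carbonyl carbon and to C1, C5 stands next to the carbonyl carbon, and a methoxy group is attached to C4, the neighbour of C1. Partner B is an alkyne with a methoxy group on C8 and a hydrogen on C6. Two bonds form, C5-C6 and C1-C8, so the ring gains a two-carbon bridge between C5 and C1. The product as drawn has double bonds at C3-C4 and C6-C8.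

The forecaster reasoned that the lactone carbonyl drew electrons from the diene of partner A. It reasoned that the methoxy group on C8 pushed electrons into the triple bond. Electrons should therefore flow from partner B into partner A. C6 should then act as the nucleophilic end and should reach for C5, which the forecaster judged the most electrophilic diene terminus, probably mistakenly, since in such a pyrone that is usually C1, the end far from the carbonyl. C8 would close onto C1, and on the same view the forecaster judged C1 the more electron-rich diene end. The forecaster expected the two ends to be unequally matched, so C5-C6 should be the short forming bond and C1-C8 should be the long one. The forecaster argued that partner A must give up its delocalization and bend, and that partner B must bend its substituents away. Both distortions should cost energy, while the polar matching should lower the barrier against an unactivated case. From these terms the forecaster inferred one figure for the barrier and one figure for each forming bond. The forecaster judged that bond formation averaged over both bonds would be modest and that the diene would stay largely intact. It concluded that the transition state would lie in the central region.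

Turning to the structures, the optimised saddle point has C5-C6 at 2.51 Å at the transition state. The forecast of 2.12 Å for C5-C6 was 0.39 Å too short. The other forming bond comes in with C1-C8 at 2.06 Å. The forecast of 2.60 Å for C1-C8 was 0.54 Å too long. For scale, the finished ring system has C5-C6 at 1.53 Å at the product end of the path and C1-C8 at 1.52 Å.

By bond order is meant the Wiberg bond order in the IAO basis, by charge the IAO charge, at B3LYP-D3(BJ)/def2-SVP. On this measure the saddle point carries a C5-C6 bond order of 0.23 at the transition state and a C1-C8 bond order of 0.38. Within the ring of partner A the same structure has a C3-C4 bond order of 1.33, a C5-C3 bond order of 1.50 and a C4-C1 bond order of 1.29. The alkyne unit of partner B has a C6-C8 bond order of 2.36. C5-C6 stands at 23% of its change in bond order, and C1-C8 stands at 40% of its change in bond order. On average the two forming bonds stand at 31% of their change in bond order. The blind forecast that the transition state would be central does not hold: this is an early transition state. Along the path C5-C6 lags behind C1-C8, and the path has a single stage.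

The energies come next. Unless something else is named, an energy here is an electronic energy at ωB97M-V/def2-TZVP on geometries from B3LYP-D3(BJ)/def2-SVP in the gas phase, and a barrier is counted from the separated molecules. For the whole step the calculation has a -55.2 kcal/mol reaction energy in electronic energy between the separate, relaxed molecules of the two sides at ωB97M-V/def2-TZVP//B3LYP-D3(BJ)/def2-SVP in the gas phase. The barrier itself remains. Keeping the structures of the saddle point and of the minima on both sides as B3LYP-D3(BJ)/def2-SVP gave them, the barrier in electronic energy above the separated molecules in the gas phase is 15.7 kcal/mol at B3LYP-D3(BJ)/def2-SVP, 22.8 kcal/mol at B3LYP/6-31G(d), 16.1 kcal/mol at PBE0-D3(BJ)/def2-TZVP, 19.5 kcal/mol at ωB97X-D/def2-SVP and 20.1 kcal/mol at ωB97M-V/def2-TZVP. The blind forecast of 22.0 kcal/mol for the barrier in electronic energy above the separated molecules at ωB97M-V/def2-TZVP//B3LYP-D3(BJ)/def2-SVP in the gas phase was 1.9 kcal/mol too high, which counts as a hit.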